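`C[n:3]1c(N)[cH:9][cH:7][cH:1]1>>C[N:3]1[C+](N)[CH:9]=[C-:7][CH2:1]1` is the first reaction, and five of its atoms are named here. N3 is the nitrogen of a five-membered ring and bears a methyl group. C1 is a ring carbon bonded to N3, and it holds one hydrogen. The other ring carbon bonded to N3 has no label and bears the amino group. C7 is the ring carbon next to C1, and the hydrogen on it is H7. C9 holds one hydrogen and links C7 to the carbon with the amino group.

`[H]/[N:5]=[CH:6]/[O:8][CH2:13][C:14]#[N:11]>>[N:11](=[C:14]=[CH2:13])[NH:5][CH:6]=[O:8]` is the second reaction, and six of its atoms carry labels. In the reactant they follow one another along an open chain. N5 is an imine nitrogen at one chain end; it holds one hydrogen and is doubly bonded to C6. C6 holds one hydrogen and is singly bonded to O8. O8 is the oxygen that links C6 to C13. C13 is a methylene carbon. C14 and N11 are the carbon and the nitrogen of the cyano group at the other chain end.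

In the ring compound one bond forms and one breaks. C1-H7 forms and C7-H7 breaks: the hydrogen leaves C7 and arrives at the neighbouring C1. C1 ends as a methylene member of the ring, and C7 ends with no hydrogen at all. The ring bonds are redrawn around the shift. C1-C7 drops to a single bond, N3-C1 drops to a single bond, and C7-C9 rises to a double bond. The product keeps the five-membered ring, the methyl group and the amino group. New in it are two formal charges, a negative one on C7 and a positive one on the unlabelled carbon that bears the amino group. At the saddle point three of the five named atoms, C1, C7 and H7, form a ring.

In the chain compound, too, one bond forms and one breaks. N5-N11 forms between the two chain ends, and O8-C13 breaks inside the chain. The four bonds that remain along the chain change their drawn order. N5-C6 drops to a single bond, C6-O8 rises to a double bond, C13-C14 rises to a double bond, and C14-N11 drops to a double bond. At the saddle point the six reacting atoms form a ring of six atoms. The product is again an open chain. C6 and O8 now make up a formyl group on N5, which keeps its hydrogen. N11, C14 and C13 carry two double bonds in a row, ending in the methylene carbon C13. The cyano group is gone, and a nitrogen-nitrogen bond is there that the reactant did not have.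

The two reactions are alike in the count of bonds made and broken: one forms and one breaks in each. They part in much else. The first reaction runs on a five-membered ring that is still there at the end; the second reaction runs on an open chain that is still open at the end. The first reaction holds carbon, nitrogen and hydrogen; the second reaction holds oxygen besides. The product of the first reaction is drawn with two formal charges, the product of the second reaction with none. Three ring bonds change their drawn order in the first reaction, four chain bonds in the second reaction. The ring at the saddle point counts three atoms in the first reaction and six in the second reaction.

Going by the atoms at the ends of the made and broken bonds, one or more of the bonds that form or break in the first reaction end at a hydrogen atom, in the second reaction none does; both start from one molecule and end as one.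

Each barrier is counted from the minimum at the reactant end of the path; all stand at ωB97M-V/def2-TZVP on geometries from B3LYP-D3(BJ)/def2-SVP in the gas phase. Zero-point and thermal terms come from a frequency calculation at B3LYP-D3(BJ)/def2-SVP, at 298.15 K.

The barrier of the first reaction, kind by kind, in kcal/mol: 68.1 (electronic energy), 64.9 (with zero-point energy), 64.8 (enthalpy), 65.1 (free energy, harmonic, 1 atm), 65.1 (free energy, low modes after Grimme, 1 M). From electronic energy to free energy, the second reaction's barrier in kcal/mol reads 68.0 (electronic energy), 65.3 (zero-point energy added), 65.1 (enthalpy), 65.9 (free energy, harmonic, 1 atm), 65.7 (free energy, low modes after Grimme, 1 M).

Moving the standard state from 1 atm to 1 M leaves both free-energy barriers as they are: in each reaction one species goes in and one saddle point comes out. What is left of the last step once the standard state is set aside, 0.0 in the first reaction and -0.2 kcal/mol in the second, is the low modes' treatment after Grimme.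

For the hydrogen shift and the chain rearrangement the calculation finds that zero-point energy shifts the first reaction's barrier by -3.2 and the second's by -2.7 kcal/mol: the two steps are about the same.

Counting off the drawings, eight bonds to hydrogen stand in the ring compound and four in the chain compound, and the first reaction has eight modes above 2,500 cm-1 in the reactant and seven at the saddle point; the second has four and four; in both the first count equals the number of bonds to hydrogen atoms.

In the computed spectra of both, of the two zero-point steps the modes above 2,500 cm-1 give -4.6 in the first reaction and 0.0 kcal/mol in the second, 4.6 kcal/mol apart, the lower in the first reaction; all other modes together give +1.4 in the first and -2.7 kcal/mol in the second.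

Among pairs where one member moves a hydrogen and the other moves heavy atoms alone, this pair's two zero-point steps are about the same; in 79 of 100 pairs of this kind the zero-point step is the lower where a hydrogen is among the atoms whose bonds form or break.

Hydrogen goes from C7 to C1, carbon to carbon, within one molecule, and the first reaction's zero-point step, -3.2 kcal/mol, lies between the first and the last tenth of the 830 reactions from one molecule, where a hydrogen goes from carbon to carbon: median -3.7, first and last tenth -5.2 and -2.7 kcal/mol.

Set beside other computed rearrangements through a ring of six, the second reaction's zero-point step, -2.7 kcal/mol, lies between the first and the last tenth of the 117 reactions from one molecule with no hydrogen among the atoms whose bonds form or break, whose changing bonds close a ring of six: median -2.2, first and last tenth -3.9 and -0.5 kcal/mol.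

With the hydrogen shift placed next to the chain rearrangement, the first reaction's barrier less the second's is +0.1 kcal/mol in electronic energy and -0.6 kcal/mol in free energy (low modes after Grimme, 1 M): the gap moves by no more than 1.0 kcal/mol.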